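`C[C@@H:2]1[CH2:8][C:4](c2cccnc2)=[N:1]1>>C/[CH:2]=[N:1]\[C:4](c1cccnc1)=[CH2:8]`

`C[C@@H:2]1[CH2:8][C:4](CC#N)=[N:1]1>>C/[CH:2]=[N:1]\[C:4](CC#N)=[CH2:8]`

The pair shown is made of two reactions of a single class: from left to right as drawn, a four-electron ring opening of a 1-azetine each time.

The 3-pyridyl member and the cyanomethyl member share one four-membered ring on the left-hand side, built from one nitrogen and three carbons. Around that ring the atoms run N1, C2, C8, C4 and back to N1, and a methyl group stands on C2. The right-hand side of each reaction holds no such ring: it is an open chain in which the atoms run C2, N1, C4, C8, with the methyl group at the C2 end and a terminal methylene at the C8 end. In both members C8-C2 breaks, and no bond appears between atoms that were unconnected on the left-hand side. N1-C2 rises to a double bond. C8-C4 rises to a double bond. C4-N1 drops to a single bond. One group separates the two members: the 3-pyridyl member has a pyridine ring joined through one of its carbons, and the cyanomethyl member has a methylene carbon bearing a cyano group. On each side of each reaction this group stands on C4, directly on an atom whose bonds change, and it is next to N1 and C8.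

Neither the kind of energy nor the medium changes: each number is an electronic reaction energy in the gas phase; the structures of reactants and products were optimised once, at B3LYP-D3(BJ)/def2-SVP, and both levels use them; two reaction energies within 1.0 kcal/mol of each other are too close to call; otherwise the more negative one is named as the lower; right-hand side less left-hand side, taken between the reactant and the product, each at its lowest located minimum: that is either member's reaction energy.

For the reaction energy at B3LYP/def2-SVP the calculation returns -1.5 kcal/mol for the 3-pyridyl member and -4.2 kcal/mol for the cyanomethyl member: a difference of 2.7 kcal/mol, and the cyanomethyl member lies lower.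

The 3-pyridyl member's reaction energy at B3LYP-D3(BJ)/def2-SVP amounts to -2.7 kcal/mol, the cyanomethyl member's to -5.9 kcal/mol; the difference comes to 3.2 kcal/mol, and the lower value belongs to the cyanomethyl member.

Run the cyanomethyl member's reaction forwards and the 3-pyridyl member's backwards, on paper: the energy of that exchange is the cyanomethyl member's reaction energy less the 3-pyridyl member's.

The shifts from B3LYP/def2-SVP to B3LYP-D3(BJ)/def2-SVP are -1.2 kcal/mol (the 3-pyridyl member) and -1.7 kcal/mol (the cyanomethyl member); that takes the difference from -2.7 kcal/mol to -3.2 kcal/mol: a change of 0.5 kcal/mol.

The count for this class covers 399 pairs built from 336 reactions: this change of level shifts a reaction energy by 1.0 kcal/mol and the difference within a pair by 0.3 kcal/mol, median sizes; in eight pairs out of ten the difference changes by at most 0.7 kcal/mol; ranking is possible at B3LYP/def2-SVP for 312 pairs: at B3LYP-D3(BJ)/def2-SVP the ranking comes out the same in 297, opposite in 1, too close to call in 14; this pair is part of that count.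

If the pair is a new one of this class, the difference at B3LYP-D3(BJ)/def2-SVP can be put equal to the one at B3LYP/def2-SVP, a rule that is off by 0.7 kcal/mol or less eight times out of ten; the lower member stays the lower in 297 of 312 pairs that can be ranked; the 0.3 kcal/mol of a difference compares with 1.0 kcal/mol for a reaction energy on its own: at least double; whether either level is right in itself, these counts do not say.

The rule, applied to this pair, misses by 0.5 kcal/mol, within the 0.7 kcal/mol allowed; at B3LYP/def2-SVP as at B3LYP-D3(BJ)/def2-SVP, the lower reaction energy belongs to the cyanomethyl member.

How often such an estimate holds was counted on some computed cases of the class; for further cases it may hold less often.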